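Look at `[H]/[N:9]=[CH:3]/[C:7](C)=[C:6]=[O:8]` and at what it is asked to become, `C[C@:7]12[NH:9][C@H:3]1[C:6]2=[O:8]`. The forecaster's first thought was that two rings would have to close in one motion. You can read the bookkeeping off the drawings yourself. C3-C6 forms, and C7-N9 forms. The product has two three-membered rings, one holding the nitrogen and one holding the carbonyl carbon, and they share one edge. The open chain of the starting molecule has no ring at all.

What did the forecaster make of the cost? It reasoned that the product would give up all the conjugation of the open chain and should lie high above the starting molecule. It also thought that the polarity would be mismatched. In the forecaster's view C6 and C3 were both the electrophilic ends of their groups, and it thought that C7 and N9 were both the electron-rich ends. Neither new bond would then enjoy a clean pairing of opposite partners. From all this the forecaster expected a very high barrier.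

And the look of the saddle point? The forecaster reasoned that a product lying high above the reactant should pull the transition state toward itself. It therefore expected both new contacts to be already short, with the carbon-carbon contact the shorter of the two. The forecaster thought of the ketene carbon as the softer and more reactive partner. Its guess for the position of the transition state was late.

Now to the calculation, and geometry comes before energy. Where do the two new contacts stand at the saddle point? The optimised structure has C3-C6 measuring 1.59 Å at the transition state. The forecast of 1.85 Å for C3-C6 was 0.26 Å too long. For scale, you can set beside it the finished bond, C3-C6 measuring 1.45 Å at the product end of the path. Turn to the other contact, the one to nitrogen, and you find C7-N9 measuring 2.05 Å at the transition state. On this distance, the forecast of 2.00 Å for C7-N9 was 0.05 Å too short, which counts as a hit. Its finished counterpart is C7-N9 measuring 1.46 Å at the product end of the path.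

Distances are one way of asking how far a bond has come; bond orders are another. A word on definitions before you use them: charges are IAO charges and bond orders are Wiberg bond orders in the IAO basis, at B3LYP-D3(BJ)/def2-SVP. With that settled, C3-C6 stands at 69% of its change in bond order at the transition state, and C7-N9 stands at 45% of its change in bond order. You can also ask for one figure covering both: on average the two forming bonds stand at 57% of their change in bond order. The calculation adds a synchronicity of 0.79 at the transition state, and the path has a single stage. What does that say about where the saddle point lies between the two ends? The blind forecast that the transition state would be late does not hold: this is a central transition state.

The bonds that are already there change as well. The saddle point carries a bond order of 0.73 for C7-C3 at the transition state and a bond order of 1.39 for C3-N9. On the ketene side you read a bond order of 1.34 for C7-C6 and a bond order of 1.74 for C6-O8.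

That leaves the energies, and you need the convention before any of them means something: the level is M06-2X/def2-TZVP//B3LYP-D3(BJ)/def2-SVP in the gas phase and the energies are given in electronic energy, unless something else is named; a barrier is counted from the minimum at the reactant end of the path. How do the two ends of the path compare? Between them the computed profile shows a 42.9 kcal/mol reaction energy in electronic energy between the minima at the two ends of the path at M06-2X/def2-TZVP//B3LYP-D3(BJ)/def2-SVP in the gas phase. How high is the top? For the climb to the saddle point the result is a barrier in electronic energy above the minimum at the reactant end of the path at M06-2X/def2-TZVP//B3LYP-D3(BJ)/def2-SVP in the gas phase that comes to 80.0 kcal/mol. As to that height, the blind forecast of 60.0 kcal/mol for the barrier in electronic energy above the minimum at the reactant end of the path at M06-2X/def2-TZVP//B3LYP-D3(BJ)/def2-SVP in the gas phase was 20.0 kcal/mol too low.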